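`C[C:5]#[C:6]C.c1coc([S:3][OH:7])c1>>C/[CH:5]=[C:6](\C)[S@@:3](c1ccco1)=[O:7]`

`C[C:5]#[C:6]C.Fc1c(F)c(F)c([S:3][OH:7])c(F)c1F>>C/[CH:5]=[C:6](\C)[S@:3](c1c(F)c(F)c(F)c(F)c1F)=[O:7]`

Read from left to right, both reactions drawn here are of one class: each is a syn addition of a sulfenic acid to an alkyne over five centres, giving the vinyl sulfoxide.

Same in both: the alkyne partner and the reacting core. In the alkyne, C5 and C6 are joined by the triple bond and each carries one methyl group. The other molecule in each case is a sulfenic acid: S3 carries O7, O7 carries H7, and S3 has one further substituent. Bond changes, for the 2-furyl member and the pentafluorophenyl member alike: C5-H7 forms, C6-S3 forms, O7-H7 breaks. The C5-C6 triple bond of the alkyne is a double bond in the products. S3 and O7 stay joined: a single bond as drawn in the acid, a double bond as drawn in the product.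

One thing differs: the group on S3. In the 2-furyl member it is a five-membered furan ring with one ring oxygen, bonded to S3 through the ring carbon next to that oxygen. In the pentafluorophenyl member it is a six-membered carbon ring with fluorine on each of the five carbons that do not carry S3. Either way the group sits directly on S3, an atom that gains a bond, and no ring bond forms or breaks. In each product, C5 carries the former H7 and a methyl group, C6 carries a methyl group and S3, and S3 carries O7 and the ring group.

Which barrier is the lower is said only for gaps over 1.0 kcal/mol; all barriers here are electronic energies from one level, B3LYP-D3(BJ)/def2-SVP; no structure is optimised anew in the solvent model: the geometries are the gas-phase ones; both members' barriers are counted from the separated molecules.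

In the gas phase the barrier is 13.8 kcal/mol for the 2-furyl member and 12.9 kcal/mol for the pentafluorophenyl member; with 0.9 kcal/mol between the two, the barriers are too close to call.

The 2-furyl member's barrier stands at 15.7 kcal/mol and the pentafluorophenyl member's at 14.1 kcal/mol in a conductor-like polarizable continuum model of toluene, a gap of 1.6 kcal/mol with the pentafluorophenyl member as the lower.

From the gas phase to the conductor-like model of toluene the 2-furyl member's barrier moves by +1.9 kcal/mol and the pentafluorophenyl member's by +1.2 kcal/mol: the gap (the pentafluorophenyl member's barrier less the 2-furyl member's) goes from -0.9 kcal/mol to -1.6 kcal/mol and so moves by 0.7 kcal/mol.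

With 212 pairs of 169 reactions of this class counted, a gap moves by 0.2 kcal/mol in the median where a barrier moves by 1.7 kcal/mol (sizes alone), and by 0.4 kcal/mol or less in eight pairs of ten; the order that is called in the gas phase, in 99 pairs, stands in the conductor-like model of toluene in 94, is turned round in none and is too close to call in 5; this pair is among those counted.

As for a further pair of this class, carry the gap over from the gas phase to the conductor-like model of toluene unchanged and allow 0.4 kcal/mol, which covers eight cases of ten; a single barrier is another matter: its median move, 1.7 kcal/mol, is at least twice the gap's, 0.2 kcal/mol; how true the continuum model is lies outside these numbers.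

For this pair the gap's move is 0.7 kcal/mol: beyond the 0.4 kcal/mol that covers eight cases of ten; in the gas phase the two are too close to call; in the conductor-like model of toluene the pentafluorophenyl member has the lower barrier.

How often such an estimate holds was counted on some computed cases of the class; for further cases it may hold less often.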